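Here is what the forecaster saw: `C[C@H]1/C(=N/Nc2nc3ccccc3s2)C[C@@H](c2ccccc2Cl)[N@@+:9]([CH2:1][CH:7]=[CH2:8])([O-:2])[C@@H]1c1ccccc1Cl>>c1cc(Cl)c(cc1)[C@H]1[N:9]([C@H](c2c(cccc2)Cl)C/C(=N\Nc2sc3c(cccc3)n2)[C@@H]1C)[O:2][CH2:8][CH:7]=[CH2:1]`. The forecaster reasoned that the charge separation of the reactant would be removed in this step. This is a [2,3]-sigmatropic shift of an N-allyl amine oxide.

I read the drawing for myself. In the reactant N9 carries a positive charge and O2 a negative one. The allyl group sits on N9 through C1, and C7 links C1 to C8. In the product O2 is bonded to C8. So C8-O2 forms, C1-N9 breaks, C8-C7 drops to a single bond and C7-C1 turns into a double bond. I commit to that reading and go back to the forecast.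

The forecaster expected a clearly exothermic step with a neutral product. It reasoned that such a step should have an early transition state. The forecaster thought that the two aryl-bearing carbons beside N9 would weaken the bond to the allyl group. That weakening should lower the barrier somewhat. The forecaster also judged that contacts between O2 and nearby hydrogens should stabilise the reactant. Those contacts would be lost at the transition state, which should work against the first effect. For the geometry, the forecaster expected C1-N9 to be clearly stretched. It reasoned that an early transition state would leave C8-O2 fairly long. The forecaster expected the two bonds to be similar, with C8-O2 slightly the longer.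

Now I turn to the calculation. The structures and energies were taken from a neural network potential, OrbMol v2. The zero is the reactant-side minimum, in gas-phase electronic energy, unless noted.

I take the height of the saddle point now. The calculation shows a 20.9 kcal/mol barrier. The blind guess of 17.0 kcal/mol for the barrier lies 3.9 kcal/mol under the calculated value. The path was followed from a single starting conformer.

Next comes a reaction energy of -14.2 kcal/mol, between the two end minima.

Now I want the bonds. GFN2-xTB yielded the bond orders, of Wiberg's kind. The saddle point carries a C8-O2 bond order of 0.39 at the transition state and a C1-N9 bond order of 0.35. Inside the allyl unit I find a C7-C1 bond order of 1.47 and a C8-C7 bond order of 1.46.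

Lengths are the last question, and I begin with the bond that breaks. I note a C1-N9 distance of 1.52 Å in the path's first minimum, and beside it C1-N9 at 2.03 Å in the transition state. The forecast of 2.05 Å for C1-N9 is 0.02 Å longer than the calculated value.

One bond remains, the one that forms. I note C8-O2 measuring 1.43 Å in the path's last minimum, and beside it C8-O2 at 2.01 Å in the transition structure. The guess of 2.12 Å for C8-O2 is 0.11 Å longer than the calculated value. The potential approximates ωB97M-V in def2-TZVPD. The energy of the saddle point was lowered by three tenths of a kcal/mol, to agree with DFT on similar steps.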